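Notes to self on the nitrone to oxime ether shift. On seeing the structures, the forecaster thought of a carbon sliding from nitrogen to the neighbouring oxygen. The reactant is `CC(C)=[N+:6]([O-:7])[C@@H:9](C)O` and the product is `CC(C)=[N:6][O:7][CH:9](C)O`. In the drawing N6 carries the formal positive charge and O7 the formal negative one, and both atoms are directly bonded. C9 bears a hydroxyl group and a methyl group. The C9-N6 bond breaks and the C9-O7 bond forms, and nothing else in the drawing changes its connections.

The forecaster pictured C9 bridging the nitrogen-oxygen bond at the saddle point, partly tied to both atoms. It reasoned that C9 would take on positive character while the nitrogen-oxygen unit took up negative character. The forecaster argued that a lone pair of the hydroxyl group could feed the emptying orbital on C9, and that the methyl group should help as well. The forecaster concluded that the climb should come out below that of a plain methyl migration. It reasoned that a carbon so well able to carry charge should give stretched partial bonds on both sides. The forming bond was expected to be the longer of the two. The forecaster assumed that the two methyl groups on the nitrone carbon would matter hardly at all. The forecaster judged that the bridged arrangement should keep the two partial bonds alike in length, so that the saddle point would be best called central.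

Now the geometry from the optimised structures. The breaking bond starts as C9-N6 at 1.52 Å at the reactant end of the path, and the saddle point has C9-N6 at 2.10 Å at the transition state. On that distance, the forecast of 2.02 Å for C9-N6 came out 0.08 Å too short, which counts as a hit. The new bond appears there as C9-O7 at 2.17 Å, on its way to C9-O7 at 1.43 Å at the product end of the path. The blind forecast of 2.10 Å for C9-O7 at the transition state came out 0.07 Å too short, which counts as a hit.

Lengths alone do not say how much bonding is left, and for that I need bond orders and charges. A word on definitions for later: the bond orders are of Wiberg's kind, in the IAO basis and the charges are IAO charges, at B3LYP-D3(BJ)/def2-SVP. The saddle point shows C9-N6 with a bond order of 0.26 at the transition state and C9-O7 with a bond order of 0.22. Put as progress, C9-N6 stands at 70% of its change in bond order, while C9-O7 stands at 19% of its change in bond order. As for the sequence, along the path C9-N6 changes before C9-O7, and the path has a single stage. On average the two forming and breaking bonds stand at 44% of their change in bond order at the transition state. Where does that place the saddle point along the path? The blind forecast that the transition state would be central holds: the transition state is central.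

The charges, atom by atom, each with its starting value beside it. The migrating carbon goes from a charge of 0.18 e on C9 at the reactant end of the path to a charge of 0.32 e on C9 at the transition state. The nitrogen goes from a charge of 0.22 e on N6 at the reactant end of the path to a charge of -0.08 e on N6 at the transition state. The oxygen has a charge of -0.55 e on O7 at the reactant end of the path and a charge of -0.57 e on O7 at the transition state.

Last the energies, and the convention needs stating once: the level is M06-2X/def2-TZVP//B3LYP-D3(BJ)/def2-SVP in the gas phase and the energies are given in electronic energy, unless something else is named; a barrier is counted from the minimum at the reactant end of the path. Across the whole step the calculation finds a reaction energy in electronic energy between the minima at the two ends of the path at M06-2X/def2-TZVP//B3LYP-D3(BJ)/def2-SVP in the gas phase that comes to -15.5 kcal/mol. Getting C9 across costs a barrier of 59.2 kcal/mol in electronic energy above the minimum at the reactant end of the path at M06-2X/def2-TZVP//B3LYP-D3(BJ)/def2-SVP in the gas phase. For the height of the climb, the blind forecast of 35.0 kcal/mol for the barrier in electronic energy above the minimum at the reactant end of the path at M06-2X/def2-TZVP//B3LYP-D3(BJ)/def2-SVP in the gas phase came out 24.2 kcal/mol too low.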